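The forecaster saw only the drawn structures, the list of bonds that change, and the method and medium of the calculation. It saw no energy, no length and no bond order. The starting material is `Brc1ccc([C:5](/[CH:7]=[CH:9]\[CH:1]=[CH2:8])=[CH2:6])cc1`, an open chain of six labelled carbons with a bromophenyl group on C5. The product is `Brc1ccc([C:5]2=[CH:7][CH:9]=[CH:1][CH2:8][CH2:6]2)cc1`, in which the same six carbons make a ring.

What must happen can be read from the drawings. The two methylene ends, C8 and C6, are joined in the product, so C8-C6 forms. Along the chain, C8-C1, C9-C7 and C5-C6 each drop to a single bond. In between, C1-C9 and C7-C5 each rise to a double bond. The double bond between C7 and C9 is drawn cis, so the two ends lie on the same side of it.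

How high would the barrier be? The forecaster reasoned that a ring closure of six electrons over six carbons should pass through a cyclic array that is comparatively well stabilised. It reasoned that the aryl group on an inner carbon would stay conjugated on both sides of the reaction, so that it should shift the barrier only slightly. The forecaster thought that no group on the methylene ends would resist the closure, and that no heteroatom would polarise them. It therefore expected a barrier close to that of the unsubstituted triene.

How long would the new bond be at the saddle point? The forecaster expected a distance typical of a carbon-carbon bond forming in a pericyclic closure. The ends should by then be closer than in the open chain but still short of a single bond. From this distance and a partial evening-out of the chain bonds, the forecaster concluded that the transition state would be central.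

Now the geometry. The optimised saddle point has C8-C6 at 2.27 Å at the transition state, against C8-C6 at 1.53 Å at the product end of the path. On this distance, the blind forecast of 2.22 Å for C8-C6 at the transition state is 0.05 Å shorter than the calculated value and counts as a hit.

Next comes the question of how far the bonds have come. Here bond orders are Wiberg bond orders in the IAO basis and charges are IAO charges, at B3LYP-D3(BJ)/def2-SVP. The new contact appears as C8-C6 with a bond order of 0.42 at the transition state, and C8-C6 has made 41% of its change in bond order. Three bonds of the chain appear as C8-C1 with a bond order of 1.50, C9-C7 with a bond order of 1.46 and C5-C6 with a bond order of 1.43. The two bonds between them appear as C1-C9 with a bond order of 1.40 and C7-C5 with a bond order of 1.34. As to the course of the change, the path has a single stage. The blind forecast that the transition state would be central holds: the saddle point is central.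

What remains is the energy. For all that follows, energies are given in electronic energy at B3LYP-D3(BJ)/def2-TZVP//B3LYP-D3(BJ)/def2-SVP in the gas phase, unless something else is named, and a barrier is counted from the reactant at its lowest located minimum. The closure comes with a -18.1 kcal/mol reaction energy in electronic energy between the separate, relaxed molecules of the two sides at B3LYP-D3(BJ)/def2-TZVP//B3LYP-D3(BJ)/def2-SVP in the gas phase. The climb to the saddle point comes out as a 25.0 kcal/mol barrier in electronic energy above the reactant at its lowest located minimum at B3LYP-D3(BJ)/def2-TZVP//B3LYP-D3(BJ)/def2-SVP in the gas phase. Regarding that height, the blind forecast of 30.0 kcal/mol for the barrier in electronic energy above the reactant at its lowest located minimum at B3LYP-D3(BJ)/def2-TZVP//B3LYP-D3(BJ)/def2-SVP in the gas phase lies 5.0 kcal/mol over the calculated value.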